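The bonds to be made and broken are read from `C[C@@H:1](c1cccc(C#N)c1)[c:5]1[n:9][o:6][c:8](=O)[o:4]1>>C[C@@H:1](c1cccc(C#N)c1)[N:9]=[C:5]=[O:4].O=[C:8]=[O:6]`: C1-N9 is the new bond, and C1-C5, N9-O6 and C8-O4 are lost. The step drawn here, read from left to right, is a loss of carbon dioxide from a dioxazolone to an isocyanate (the Lossen type).

The starting material, `C[C@@H:1](c1cccc(C#N)c1)[c:5]1[n:9][o:6][c:8](=O)[o:4]1`, is a single molecule whose heterocycle is a five-membered ring of two carbons, two oxygens and one nitrogen, and that ring is attached to a benzylic carbon. The carbon that hangs on the ring at C5 is C1, and it is the stereocentre of the molecule: besides C5 it carries a hydrogen, a methyl group and a phenyl ring with a cyano group meta to the point of attachment. C8 is the carbonyl carbon of the ring, with its own oxygen outside the ring, and it is bonded to O6 and O4 inside the ring.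

On the product side stand two molecules. Cutting N9-O6 and C8-O4 releases C8 with O6 and the carbonyl oxygen as carbon dioxide, `O=[C:8]=[O:6]`, and O6-C8 rises to a double bond. The remaining ring atoms, N9, C5 and O4, form the isocyanate group of `C[C@H:1]([N:9]=[C:5]=[O:4])c1cccc(C#N)c1`, where C5-O4 rises to a double bond. C1 has exchanged C5 for N9, and as drawn N9 takes the place of C5 with the handedness at C1 retained.

In this class one molecule becomes two; for both reaction energies the reactant side's energy is taken off the product side's: a difference between the separate, relaxed molecules of the two sides; the level is B3LYP-D3(BJ)/def2-SVP in the gas phase, for geometries and harmonic frequencies too; 298.15 K, every species an ideal gas at 1 atm. The electronic reaction energy of this step, -40.6 kcal/mol, becomes -54.9 kcal/mol in free energy: the correction amounts to -14.3 kcal/mol. The entropy term alone comes to -12.9 kcal/mol: two molecules move and turn freely where one did, and what was vibration is now free motion; beside the entropy term stands -1.4 kcal/mol of zero-point energy and thermal enthalpy. Class aside, over 8,144 computed steps in which one molecule becomes two, none larger than 24 non-hydrogen atoms, the correction has a median of -15.1 kcal/mol, and four in five lie between -17.1 kcal/mol and -13.3 kcal/mol; where no class is known, take 15.1 kcal/mol off the electronic reaction energy and keep a margin of 2.0 kcal/mol. The margin is too narrow for some kinds of splitting, though, which take off about 18 kcal/mol. In this class by itself 256 steps are counted: a median correction of -14.1 kcal/mol, with four in five from -14.6 kcal/mol to -13.7 kcal/mol; the step told here stands inside that range. To estimate the reaction energy in free energy of a further step of this class, take 14.1 kcal/mol off its electronic reaction energy and allow 0.5 kcal/mol, as far as that range reaches from the median; such a margin covers the correction alone and says nothing of how accurate either reaction energy is. The coarser rule, worked on this step, gives -55.7 kcal/mol where the calculation has -54.9 kcal/mol: 0.8 kcal/mol apart, inside the coarser rule's margin of 2.0 kcal/mol. The class's rule yields -40.6 kcal/mol less 14.1 kcal/mol, that is -54.7 kcal/mol, and leaves 0.2 kcal/mol to the computed -54.9 kcal/mol: inside the class's margin of 0.5 kcal/mol; on this step the class's rule is the closer of the two.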